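Which bonds have to be made, and which have to be broken, in `O=[C:1]=[CH2:3].C[Si](C)(C)[C:6]#[CH:7]>>C[Si](C)(C)[C:6]1=[CH:7][C:1](=O)[CH2:3]1`?

As drawn, from left to right, this step is a [2+2] cycloaddition of a ketene with an alkyne to a cyclobutenone.

Two bonds form, C3-C6 and C1-C7, and none breaks outright. C3-C1 drops to a single bond. C7-C6 drops to a double bond.

What does each molecule bring to these changes? The molecule `[CH2:3]=[C:1]=O` is the parent ketene. In it, C1 stands between the oxygen and C3, with a double bond on each side, and C3 bears two hydrogens. The molecule `[CH:7]#[C:6][Si](C)(C)C` is a terminal alkyne. A triple bond joins C6 and C7. C7 bears one hydrogen, and C6 bears a trimethylsilyl group, whose silicon carries three methyl groups.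

Which end of the ketene meets which end of the alkyne? As drawn, the methylene carbon C3 meets the silicon-bearing C6, and the carbonyl carbon C1 meets the hydrogen-bearing C7.

Does any hydrogen move? None does: C3 bears two hydrogens on both sides of the arrow, and C7 bears one on both sides.

Do the oxygen and the silicon gain a new partner? Neither does. The carbon-oxygen double bond at C1 stands on both sides of the arrow, and the trimethylsilyl group stays on C6.

Are there formal charges to keep track of? Every atom is neutral as drawn, on both sides.

What is new in `C[Si](C)(C)[C:6]1=[CH:7][C:1](=O)[CH2:3]1`? Neither reactant has a ring, and this product has a four-membered ring of C1, C3, C6 and C7. Within that ring, C1 is now a ketone carbon, C3 a methylene carbon, and C6 and C7 the two ends of the ring's double bond.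

B3LYP-D3(BJ)/def2-SVP for energies, geometries and harmonic frequencies alike, ideal gases at 298.15 K and 1 atm each; in this class two molecules meet at the saddle point, and barriers count from the separated molecules.

The Gibbs free energy of activation is the electronic barrier plus the changes in zero-point energy and thermal enthalpy, plus the entropy term, which is minus the temperature times the change in entropy.

20.3 kcal/mol in electronic energy, 32.7 kcal/mol in free energy: a correction of +12.4 kcal/mol.

Two molecules become one unit at the saddle point, so free motion turns into vibration: the entropy term alone comes to +11.4 kcal/mol.

Over 70 counted reactions of the class: a median of +11.9 kcal/mol, +10.2 kcal/mol to +13.6 kcal/mol for four in five; here it lies inside that range.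

For a further reaction of the class: its electronic barrier plus 11.9 kcal/mol, margin 1.7 kcal/mol: enough in at least four of five counted reactions.

This reaction's own sum, 32.2 kcal/mol, misses the computed 32.7 kcal/mol by 0.5 kcal/mol: inside the margin.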